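`C[Si](C)(C)[C@H:8]1[CH:4]=[CH:2][O:1]1>>C[Si](C)(C)/[CH:8]=[CH:4]/[CH:2]=[O:1]`

`Fc1cc(F)cc([C@H:8]2[CH:4]=[CH:2][O:1]2)c1>>Fc1cc(F)cc(/[CH:8]=[CH:4]/[CH:2]=[O:1])c1`

Taken from left to right as drawn, the one reaction is a four-electron ring opening of a 2H-oxete and so is the other.

The trimethylsilyl member and the 3,5-difluorophenyl member share one core: a ring of four atoms, one oxygen and three carbons, stands on the left-hand side, and an open chain of those four atoms, with the oxygen at one end, stands on the right-hand side. The ring runs O1, C2, C4, C8, and in both members O1-C8 breaks. O1-C2 rises to a double bond, C4-C8 rises to a double bond, and C2-C4 drops to a single bond. The stereocentre drawn at C8 on the left-hand side is gone on the right-hand side, where C4-C8 is drawn trans. The one group that is changed sits directly on C8, an atom whose bonds change, on both sides of each reaction. In the trimethylsilyl member, C8 is bonded to a silicon atom that bears three methyl groups. In the 3,5-difluorophenyl member, C8 is bonded to a carbon of a benzene ring, and the two fluorine atoms stand at the meta positions of that ring, away from the atoms whose bonds change.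

Either member's reaction energy is a difference between the reactant and the product, each at its lowest located minimum: right-hand side less left-hand side; gas phase and electronic energy are common to the four reaction energies; two reaction energies within 1.0 kcal/mol of each other are too close to call; otherwise the more negative one is named as the lower; structures are not part of the comparison: reactants and products are those optimised at B3LYP-D3(BJ)/def2-SVP for both levels.

At M06-2X/def2-TZVP the trimethylsilyl member shows a reaction energy of -27.1 kcal/mol, the 3,5-difluorophenyl member one of -28.2 kcal/mol; the difference comes to 1.1 kcal/mol, and the lower value belongs to the 3,5-difluorophenyl member.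

The trimethylsilyl member has a reaction energy of -27.5 kcal/mol at ωB97M-V/def2-TZVP, the 3,5-difluorophenyl member one of -27.8 kcal/mol, 0.3 kcal/mol from each other: no lower member is named.

Run the 3,5-difluorophenyl member's reaction forwards and the trimethylsilyl member's backwards, on paper: the energy of that exchange is the 3,5-difluorophenyl member's reaction energy less the trimethylsilyl member's.

The shifts from M06-2X/def2-TZVP to ωB97M-V/def2-TZVP are -0.4 kcal/mol (the trimethylsilyl member) and +0.4 kcal/mol (the 3,5-difluorophenyl member): the difference goes from -1.1 kcal/mol to -0.3 kcal/mol, a change of 0.8 kcal/mol.

For 368 pairs from 264 reactions of the class, signs aside, the median is 0.3 kcal/mol for a reaction energy's shift and 0.4 kcal/mol for a difference's change, and 0.8 kcal/mol bounds the change in eight pairs out of ten; 296 pairs can be ranked at M06-2X/def2-TZVP, and at ωB97M-V/def2-TZVP the ranking is unchanged in 280, reversed in none and lost, as too close, in 16; this pair was itself counted.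

Looking ahead to the next pair of this class, take the difference at ωB97M-V/def2-TZVP to be its value at M06-2X/def2-TZVP: within 0.8 kcal/mol of that value eight times out of ten; in 280 of the 296 ranked pairs the lower member stays the same; for a single reaction energy the median shift, 0.3 kcal/mol, is not above the 0.4 kcal/mol by which a difference changes; the accuracy of either level is not what these counts test.

This pair's own difference changes by 0.8 kcal/mol between the two settings, within the rule's 0.8 kcal/mol; the 3,5-difluorophenyl member lies lower at M06-2X/def2-TZVP, while at ωB97M-V/def2-TZVP no lower member can be named.

How often such an estimate holds was counted on some computed cases of the class; for further cases it may hold less often.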